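Let us begin at the reactant end of the path, where every bond still stands as drawn. On the board we write the whole step: `O=[N+]([O-])c1ccc([N:8]=[N+:3]=[N-:5])cc1.N#C/[CH:9]=[CH:1]\C#N>>N#C[C@H:9]1[N:8](c2ccc([N+](=O)[O-])cc2)[N:3]=[N:5][C@H:1]1C#N`. On the left we have two molecules. The azide `O=[N+]([O-])c1ccc([N:8]=[N+:3]=[N-:5])cc1` holds a chain of three nitrogens, N8, N3 and N5, with N8 attached to a benzene ring that carries a nitro group para to it. In the drawing N3 bears the plus charge and N5 the minus charge. The partner `N#C/[CH:9]=[CH:1]\C#N` has a double bond between C9 and C1, and each of these two carbons bears one hydrogen and one cyano group.

Now we read across the arrow. Two bonds form, N8-C9 and N5-C1, and the chain and the alkene close into a five-membered ring of N8, N3, N5, C1 and C9. C9-C1 drops to a single bond. N8-N3 drops to a single bond as well. In the product as drawn, N3 and N5 share a double bond and carry no formal charge. The benzene ring, its nitro group and both cyano groups are drawn alike on the two sides, so we can set them aside.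

The step drawn here, read from left to right, is a 1,3-dipolar cycloaddition of an azide to an alkene.

So much we can read from the structures. What the drawing leaves open is how the atoms stand along the way, where the transition state lies and how high it is. The setting, unless another is named: electronic energy, B3LYP-D3(BJ)/def2-SVP, the gas phase, with a barrier measured from the complex of the two partners. The bond orders are of Wiberg's kind, in the IAO basis and the charges are IAO charges.

We keep our eyes on the two gaps, N8 to C9 and N5 to C1. How do N8-C9 and N5-C1 stand as we come up the path? Once 49% of the stretch of the path in which the bonds change lies behind, the electronic energy at B3LYP-D3(BJ)/def2-SVP in the gas phase has come to 22.3 kcal/mol above the complex of the two partners; N8-C9 measures 2.10 Å (bond order 0.34), N5-C1 measures 2.08 Å (0.38).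

Where does the transition state lie? The transition state lies at 53% of the stretch of the path in which the bonds change. And how far have the bond changes come there? Judged by how far the bond changes have come at the transition state, 43% on average (under 40% early, over 60% late), the transition state is central; the per cent of the stretch says where it lies on the way, which is another measure.

How high does it stand? The calculation finds a barrier that comes to 22.4 kcal/mol in electronic energy above the complex of the two partners at B3LYP-D3(BJ)/def2-SVP in the gas phase, and with it stands a barrier that comes to 25.0 kcal/mol in electronic energy above the complex of the two partners at ωB97M-V/def2-TZVP//B3LYP-D3(BJ)/def2-SVP in the gas phase.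

We go on past the transition state. What do N8-C9 and N5-C1 look like at the close of the stretch? Once 99% of the stretch of the path in which the bonds change lies behind, the electronic energy at B3LYP-D3(BJ)/def2-SVP in the gas phase has come to 0.2 kcal/mol above the complex of the two partners; N8-C9 measures 1.57 Å (bond order 0.88), N5-C1 measures 1.55 Å (0.92). The point at 99% of that stretch is not the path's end: its energy stands 7.6 kcal/mol above the minimum at the product end of the path. The calculation gives a -7.4 kcal/mol reaction energy in electronic energy between the minima at the two ends of the path at B3LYP-D3(BJ)/def2-SVP in the gas phase.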